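I start with what the forecaster had in front of it. It could see the structures, the bonds that change, the level and the medium. It could see no number of the calculation. I take the same view and write the step down.

The step as drawn: `CCOC(=O)/[CH:8]=[CH:2]/[CH:7]=[CH:6]\[CH:5]=[C:9]=O>>CCOC(=O)[C@@H:8]1[CH:2]=[CH:7][CH:6]=[CH:5][C:9]1=O`

The step drawn here, read from left to right, is a six-electron ring closure of a dienylketene to a cyclohexa-2,4-dienone.

Now I read the drawing. The chain runs from C8 through C2, C7, C6 and C5 to C9. C9 sits between C5 and the oxygen, double-bonded to both. The ester group stands on C8. The reactant has no ring, and the product has a six-membered ring. One bond forms, and that is C9-C8. C2-C8 drops to a single bond. C6-C7 drops to a single bond. C9-C5 drops to a single bond. C7-C2 rises to a double bond. C5-C6 rises to a double bond. C9 keeps its double bond to oxygen and becomes a ring carbon. C8 becomes a ring carbon too, still carrying the ester group. That is everything the drawing gives me.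

Next comes the forecaster's line of thought. The forecaster reasoned that the ketene would be the driving group. It expected the central carbon C9 to be strongly electrophilic. The forecaster pictured C8 approaching through the in-plane orbital of the ketene with little rotation. The forecaster reasoned that the step would behave more like a soft nucleophilic addition to the ketene than like a classical triene closure. The ester group on C8 was expected to work against the closure a little. It should draw electron density from the carbon that must donate into the ketene. The forecaster reasoned that the ester would also give up its conjugation with the C2-C8 double bond on reaching the product. The forecaster judged that effect to be small. It expected a barrier clearly below that of an ordinary triene closure.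

The shape of the saddle came next in that reasoning. The forecaster reasoned that turning a cumulated ketene into a conjugated ring ketone would release energy and pull the transition state toward the reactant side. So the transition state should be early, with the ring still open and the ketene still nearly linear. The forecaster expected a long C9-C8 distance at the saddle because it thought the ketene carbon reactive at long range. That bond should then be only slightly formed.

Now to the calculation. How high is the climb?

What follows is electronic energy at ωB97M-V/def2-TZVP on geometries from B3LYP-D3(BJ)/def2-SVP in the gas phase wherever nothing else is named, with each barrier counted from the reactant at its lowest located minimum. For this step the calculation gives a barrier of 13.8 kcal/mol in electronic energy above the reactant at its lowest located minimum at ωB97M-V/def2-TZVP//B3LYP-D3(BJ)/def2-SVP in the gas phase. The blind forecast of 11.0 kcal/mol for the barrier in electronic energy above the reactant at its lowest located minimum at ωB97M-V/def2-TZVP//B3LYP-D3(BJ)/def2-SVP in the gas phase was 2.8 kcal/mol too low.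

I also want the energy of the whole step. The computed value is a -19.0 kcal/mol reaction energy in electronic energy between the separate, relaxed molecules of the two sides at ωB97M-V/def2-TZVP//B3LYP-D3(BJ)/def2-SVP in the gas phase.

Now the new bond. The ring has C9-C8 measuring 1.55 Å at the product end of the path. The saddle point has C9-C8 measuring 2.24 Å at the transition state. The forecast of 2.25 Å for C9-C8 was 0.01 Å too long, which counts as a hit.

Lengths are one measure, and bond orders are the other. Charges are IAO charges and bond orders are Wiberg bond orders in the IAO basis, at B3LYP-D3(BJ)/def2-SVP. The saddle point carries C9-C8 with a bond order of 0.26 at the transition state. C9-C8 has covered 26% of the way to its product bond order.

How far have the other bonds come? The three double bonds drawn in the chain stand at C9-C5 with a bond order of 1.43, C6-C7 with a bond order of 1.50 and C2-C8 with a bond order of 1.48. The two single bonds drawn between them stand at C5-C6 with a bond order of 1.32 and C7-C2 with a bond order of 1.32.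

One question remains, the look of the path. The path runs in one stage. On where the saddle sits along it, the blind forecast that the transition state would be early holds: this is an early transition state.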